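At the reactant end of the path, before any bond has started to change, there is one molecule, `Fc1cc(F)cc([C:2]2=[C:5](Cl)[C:6](=[O:8])[C:4](=[O:1])[O:3]2)c1`. What does it hold? Its five-membered ring runs from O3 to C2, on to C5, C6 and C4, and back to O3. O3 is the one oxygen inside the ring. A carbon-carbon double bond joins C2 and C5. C6 is a ketone carbon and carries O8 outside the ring. C4 is the carbonyl carbon of a cyclic ester and carries O1 outside the ring. The two carbonyl carbons, C6 and C4, are bonded to each other.

What stands at the other end of the path? The reaction as drawn is `Fc1cc(F)cc([C:2]2=[C:5](Cl)[C:6](=[O:8])[C:4](=[O:1])[O:3]2)c1>>[O+:1]#[C-:4].Fc1cc(F)cc([C:2](=[O:3])[C:5](Cl)=[C:6]=[O:8])c1`. The one molecule has become two: carbon monoxide, `[C-]#[O+]`, and the open-chain compound `O=C=C(Cl)C(=O)c1cc(F)cc(F)c1`. The step drawn here, read from left to right, is a loss of carbon monoxide from a furan-2,3-dione to an alpha-oxoketene.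

Which bonds break? O3-C4 and C4-C6 break. Both of them end at C4, so C4 leaves the ring with O1 and nothing else. The drawing shows no bond forming between atoms that were separate in the reactant.

What happens to the atoms that stay bonded? C4-O1 goes from the carbonyl double bond of the ring to the triple bond of carbon monoxide. O3-C2 rises to a double bond, and O3 is now the oxygen of a ketone at C2. C5-C2 drops to a single bond. C6-C5 rises to a double bond. C6 ends as the central carbon of the ketene group, bonded to C5 and O8. The ring is gone from the open-chain product, whose chain runs from the aryl group through C2 and C5 to C6 and O8.

Which groups sit on the reacting atoms? C2 carries a phenyl ring with two fluorine atoms, both meta to C2, and this ring stays on C2 from one end of the path to the other. C5 carries a chlorine atom, which stays on C5 and stands next to the ketene carbon C6 in the product. None of the four ring carbons carries a hydrogen. C4 and C6 have no substituent beyond their oxygen and ring neighbours.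

Counted from the minimum at the reactant end of the path, the energies are electronic, at B3LYP-D3(BJ)/def2-SVP in the gas phase; how far a bond has come is measured by the share made of its change in Wiberg bond order from end to end of the path. This step's barrier is 34.6 kcal/mol and its reaction energy +25.2 kcal/mol. The saddle point has O3-C4 at 2.17 Å (bond order 0.19) and C4-C6 at 2.14 Å (bond order 0.31). On the mean the two breaking bonds have come 74% of their way at the saddle point; the 158 steps of its class computed alike show a median of 69%, eight of ten between 65% and 74%: this step lies at the upper edge of that span, within a point of its end. These steps split at their median reaction energy, +18.8 kcal/mol: the less uphill half has its saddle points at a median of 67%, the other half at 72%: in this class the bonds have come less far at the saddle points of the less uphill steps; this step is of the more uphill half. Beside two other classes computed alike, from the most downhill on, each with its median reaction energy and the median of how far the bonds have come at its saddle points: 45 steps of the kind an addition of a singlet carbene to an alkyne (a cyclopropene forms): -66.8 kcal/mol, 26%; 37 steps of the kind a transfer of two hydrogens from formic acid to an imine, drawn as one step: -17.3 kcal/mol, 50%; this step's own class, 158 steps: +18.8 kcal/mol, 69%. In 78 of every 100 steps of this step's class the bond that stands in O3-C4's place is further along at the saddle point than the one in C4-C6's, in 0 the other way round; in 22 the two are level or no call can be made; in this step O3-C4 is the further along. In this step's class the bonds have come within 5 points of the class's median in eight of ten or more of the steps: so much to allow for on a next step of the class; less far the less uphill that next step is. This step's reaction energy is better taken from ωB97M-V/def2-TZVP, which on the same geometries gives +17.8 kcal/mol. At ωB97M-V/def2-TZVP the median reaction energy for this step's class would be about +12 kcal/mol in place of +18.8 kcal/mol.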